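Notes to self on one step, reading the reacting atoms off the drawing: `c1(cc(F)c(cc1)-c1sc(N(C(CCCN2CCCCCC2)=O)C[CH:7]=[CH2:8])[c:5]n1)F>>[c:5]12nc(-c3c(F)cc(cc3)F)sc2N(C(CCCN2CCCCCC2)=O)C[C@@H:7]1[CH2:8]`. C5, the radical carbon, is a thiazole ring carbon, bonded to the ring nitrogen and to the ring carbon that bears the amide nitrogen. That same amide nitrogen carries the allyl group: a methylene, then C7 with one hydrogen, then C8 with two. The acyl side of the amide holds a chain that carries a seven-membered ring amine. The thiazole carbon between sulfur and the ring nitrogen bears a difluorophenyl group.

One new bond appears, C7-C5, and no bond breaks as drawn. C8-C7 becomes a single bond, and C8 is the radical carbon in the product. The reaction is a five-membered ring closure by an aryl radical onto an allyl group.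

Open questions for this one. How long is the forming bond at the saddle point? What has happened to C8-C7 there? How high does the barrier lie, and how does the product stand against the reactant?

The calculated saddle point has C7-C5 measuring 2.24 Å at the saddle point and C8-C7 at 1.35 Å at the transition state. Set beside those: C8-C7 at 1.32 Å at the reactant end, C7-C5 at 1.51 Å in the path's last minimum and C8-C7 at 1.49 Å at the product end.

Now the energies. The source of the energies and structures is a neural network potential, OrbMol v2. For what comes next, numbers mean gas-phase free energy (low modes treated after Grimme, at 298 K and 1 atm), counted from the reactant-side minimum. The computation finds a barrier of 7.9 kcal/mol. For the whole step it has a reaction energy of -28.1 kcal/mol, from the first minimum to the last. The path began from a single initial conformer. The potential imitates ωB97M-V/def2-TZVPD.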